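`c1cncc(/[CH:8]=[CH:3]/[CH2:6][O:1][CH:2]=[CH2:4])c1`

Six atoms make up the ring in which the bonds change, and in the chair-shaped transition state they run O1, C2, C4, C8, C3, C6 and back to O1. The starting material is `C=COC/C=C/c1cccnc1`, with labels `c1cncc(/[CH:8]=[CH:3]/[CH2:6][O:1][CH:2]=[CH2:4])c1`, an open-chain ether. O1 carries two carbon arms. On one side is a vinyl group: C2 is bonded to O1 and bears one hydrogen, and C4 is its methylene end. On the other side is a three-carbon arm: C6 is a methylene group bonded to O1 and joined to C3, which is double-bonded to C8. That double bond is drawn trans. C8 is the end of the arm and bears a pyridine ring, joined through the ring carbon beta to the nitrogen. This ring is the one substituent in the molecule, and it stands directly on an atom of the reacting ring, with its nitrogen outside that ring.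

In this step the new bond C4-C8 forms and O1-C6 breaks. C2-O1 rises to a double bond, C6-C3 rises to a double bond, C4-C2 drops to a single bond, and C3-C8 drops to a single bond.

The product is `C=C[C@@H](CC=O)c1cccnc1`, with labels `c1cncc([C@H:8]([CH2:4][CH:2]=[O:1])[CH:3]=[CH2:6])c1`, an aldehyde with no ether link left. O1 is now the carbonyl oxygen on C2, and C4 is a methylene group between that carbonyl carbon and C8. C3 and C6 make up a new vinyl group on C8, with C6 as its methylene end. The pyridine ring stays on C8, which now carries four different groups: hydrogen, the pyridine ring, the vinyl group and the chain to the aldehyde. C8 is therefore a stereocentre in the product, and the structure is drawn with one configuration.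

55 reactions that we have computed ourselves make up a card of this reaction's class: each, as drawn, a Claisen-type [3,3]-sigmatropic rearrangement of an allyl vinyl or allyl aryl ether, sulfide or amine, each with a path that joins its two ends; all of them are computed here along the path that passes through a chair-shaped saddle point, start from a 6-substituted allyl vinyl ether, and vary in the (E) group on the end carbon of the allyl part. At ωB97M-V/def2-TZVP//B3LYP-D3(BJ)/def2-SVP in the gas phase, all energies are electronic; a barrier counts from the minimum at the reactant end of the path. From 31.0 kcal/mol to 32.4 kcal/mol run the middle eight tenths of the card's barriers; the median of all is 31.7 kcal/mol. As an estimate for a member left out, the median of the others has a mean absolute error of 0.4 kcal/mol; for 100% of the members it lies within two kcal/mol. Left out in its turn, this reaction is given 31.7 kcal/mol. Its calculated barrier is 31.8 kcal/mol. Against the card's middle eight tenths this barrier lies inside the span. The estimate came out 0.1 kcal/mol too low, a miss smaller than the card's mean error of 0.4 kcal/mol. At the saddle point, for C4-C8 eight of ten of the card's reactions have 2.33 Å to 2.39 Å, the card estimates 2.37 Å, and the calculation gives 2.38 Å; for O1-C6 eight of ten of the card's reactions have 1.92 Å to 2.02 Å, the card estimates 1.97 Å, and the calculation gives 1.99 Å. As judged by how far its bonds have changed, the saddle point is central.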